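`C/[N+:8]([CH2-:9])=[CH:1]/C#N.COC[CH:5]=[CH2:7]>>COC[C@@H:5]1[C@H:1](C#N)[N:8](C)[CH2:9][CH2:7]1`

`C/[N+:8]([CH2-:9])=[CH:1]/C#N.C[CH:5]=[CH2:7]>>C[N:8]1[CH2:9][CH2:7][C@H:5](C)[C@@H:1]1C#N`

One class holds both reactions shown: taken from left to right as drawn, either one is a 1,3-dipolar cycloaddition of an azomethine ylide to an alkene.

Both the methoxymethyl member and the methyl member start from one and the same azomethine ylide, a three-atom chain of C1, N8 and C9 with a cyano group on C1 and a methyl group on N8. A double bond joins C1 to N8; N8 carries the formal positive charge, and C9, a methylene end, carries the formal negative charge. The second molecule on each left-hand side is an alkene with its double bond between C5 and C7, and C7 is a methylene end. Each right-hand side is one neutral molecule, built on a five-membered ring of C1, C5, C7, C9 and N8. Two bonds form: C1-C5 and C9-C7. C5-C7 drops to a single bond. The double bond of the ylide is gone as well: on the right-hand side N8 has three single bonds and no formal charge. The one group that is changed stands on C5: a methoxymethyl group in the methoxymethyl member, a methyl group in the methyl member. On both sides of each reaction it sits directly on an atom whose bonds change, and on the right-hand side that ring atom is bonded to C1, the carbon with the cyano group. In the methoxymethyl group, a methylene carbon separates the oxygen from C5.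

Right-hand side less left-hand side, taken between the separate, relaxed molecules of the two sides: that is either member's reaction energy; the level B3LYP-D3(BJ)/def2-SVP and the gas phase are common to the four reaction energies; a difference of 1.0 kcal/mol or less is too close to call; above that, the lower reaction energy is the more negative or less positive one; neither kind of energy has structures of its own: structures and harmonic frequencies are those of B3LYP-D3(BJ)/def2-SVP; the conditions behind a free energy are an ideal gas at 1 atm for each molecule, and 298.15 K; a product that is one molecule has less free motion than the two reactants had, and only the free energy counts that loss of entropy. For the reaction energy in electronic energy the calculation returns -60.3 kcal/mol for the methoxymethyl member and -56.7 kcal/mol for the methyl member; the methoxymethyl member's reaction energy is the lower of the two, by 3.6 kcal/mol. The methoxymethyl member's reaction energy in free energy amounts to -41.3 kcal/mol, the methyl member's to -37.7 kcal/mol: a difference of 3.6 kcal/mol, and the methoxymethyl member lies lower. Subtracting the methoxymethyl member's reaction energy from the methyl member's gives the energy of a formal exchange: the methyl member's reaction forwards, the methoxymethyl member's backwards. As the kind of energy changes, the methoxymethyl member's reaction energy shifts by +19.0 kcal/mol, the methyl member's by +19.0 kcal/mol; the difference is +3.6 kcal/mol both times: unchanged to the tenth. For 381 pairs from 354 reactions of the class, the median sizes are 18.6 kcal/mol for the shift of a reaction energy and 0.5 kcal/mol for the change of a difference; in eight pairs out of ten the change stays at 1.0 kcal/mol or less; ranking is possible in electronic energy for 298 pairs: in free energy the ranking comes out the same in 278, opposite in none, too close to call in 20; this pair is part of that count. On a further pair from this class, the difference in electronic energy is kept as the estimate in free energy, with 1.0 kcal/mol either way covering eight cases out of ten; in 278 of the 298 ranked pairs the lower member stays the same; one reaction energy alone shifts by 18.6 kcal/mol in the median, at least double the 0.5 kcal/mol of a difference; the accuracy of the harmonic treatment is not what these counts test. The rule holds exactly here: the difference is the same to the tenth at both settings; and the methoxymethyl member keeps the lower reaction energy from electronic energy to free energy.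

How often such an estimate holds was counted on some computed cases of the class; for further cases it may hold less often.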